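`C[C:1](C)=[C:3](O)[CH:9]=[C:5](N)N`

Bonds to make or change, by label: C5-C1, C3-C1, C3-C9 and C5-C9, all in `C[C:1](C)=[C:3](O)[CH:9]=[C:5](N)N>>C[C:1]1(C)[C:3](O)=[CH:9][C:5]1(N)N`. This step is classed by the bonds that change in it: a carbon-carbon bond forms, a carbon-carbon single bond becomes a double bond and two carbon-carbon double bonds become single bonds; the other members are steps that start from one molecule, taken from a public data set and computed anew, that share this pattern. The class takes in which changing bonds share an atom and leaves out all else in a structure; in size the members go up to 10 non-hydrogen atoms.

The reactant is one neutral open-chain molecule, a diene whose four chain carbons run C1, C3, C9, C5. As drawn, C3-C1 and C5-C9 are the double bonds, and C3-C9 is the single bond between them. C1, at one end of the chain, carries two methyl groups and has no hydrogen. C3 carries a hydroxyl group. C9 carries one hydrogen. C5, at the other end, carries two amino groups on the same carbon and, like C1, has no hydrogen.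

The two chain ends join: C5-C1 forms as a new single bond. In the same step C3-C1 drops to a single bond, C5-C9 drops to a single bond, and C3-C9 rises to a double bond. Reactant and product are isomers. New in the product is a cyclobutene ring of four carbons: C1 and C5 are now saturated ring neighbours, one with its two methyl groups and the other with its two amino groups, and the hydroxyl group stands on the ring double bond.

The geometries come from B3LYP-D3(BJ)/def2-SVP; the barriers, electronic energies in the gas phase, count from the minimum at the reactant end of the path. Between B3LYP/def2-SVP and B3LYP-D3(BJ)/def2-SVP this step's barrier moves by -1.5 kcal/mol: from 44.0 kcal/mol to 42.5 kcal/mol. In its class, 388 steps computed alike, the same change comes to -0.5 kcal/mol in the median and to between -1.2 kcal/mol and +0.1 kcal/mol in eight of ten: this step lies under the lower end of that span. The class's median move is small, -0.5 kcal/mol, so it is the allowance that counts; for a next step of this class computed alike, add the class's median to its barrier at B3LYP/def2-SVP and allow 0.7 kcal/mol either way for the barrier at B3LYP-D3(BJ)/def2-SVP: of the steps counted, eight of ten or more bear that out. Taken as it is, this step's barrier at B3LYP/def2-SVP misses the one at B3LYP-D3(BJ)/def2-SVP by 1.5 kcal/mol; with the median added the sum reads 43.5 kcal/mol and misses by 1.0 kcal/mol: outside the allowance. This step is itself among the 388 steps counted.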